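The bonds to be made and broken are read off the reaction as drawn: `CC(=O)[C:2]#[N+:3][O-:5].CCS(=O)(=O)[C:9]#[N:7]>>CCS(=O)(=O)[c:9]1[o:5][n:3][c:2](C(C)=O)[n:7]1`. As drawn, from left to right, this step is a 1,3-dipolar cycloaddition of a nitrile oxide to a nitrile. Two new bonds have to be made, C2-N7 and O5-C9. Nothing has to be broken outright: the drawn structures keep every link between the reacting atoms. The nitrile oxide `CC(=O)[C:2]#[N+:3][O-:5]` brings three reacting atoms in a row: C2, N3 and O5. A triple bond joins C2 to N3, and C2 carries an acetyl group through its carbonyl carbon. N3 bears a formal positive charge and O5 a formal negative charge, with a single bond between them. The nitrile `CCS(=O)(=O)[C:9]#[N:7]` brings two reacting atoms, C9 and N7, joined by a triple bond. N7 is a bare end with no substituent. C9 carries an ethylsulfonyl group, attached through sulfur, and that sulfur bears two oxygens by double bonds and an ethyl group. Neither molecule has a hydrogen on a reacting atom. Each reacting carbon, C2 and C9, has one substituent beyond its triple bond. The two molecules join end to end, the carbon of the nitrile oxide to the nitrogen of the nitrile and the oxygen of the nitrile oxide to the carbon of the nitrile. What is new in `CCS(=O)(=O)[c:9]1[n:7][c:2](C(C)=O)[n:3][o:5]1` is a five-membered ring of O5, N3, C2, N7 and C9, with no formal charge on any ring atom. C2 now bears N3, N7 and the acetyl group, and C9 bears O5, N7 and the ethylsulfonyl group. The acetyl and ethylsulfonyl groups keep all their own atoms and bonds as drawn. Geometries from B3LYP-D3(BJ)/def2-SVP; on them electronic energies in the gas phase, barriers from the separated molecules. At B3LYP/def2-SVP this step's barrier is 10.4 kcal/mol, at B3LYP-D3(BJ)/def2-SVP 4.5 kcal/mol: a move by -5.9 kcal/mol. Among the 32 steps of its class computed alike the median move is -5.1 kcal/mol; between -5.7 kcal/mol and -4.3 kcal/mol lie eight of ten: this step lies under the lower end of that span. For a next step of this class computed alike: add the class's median to the barrier at B3LYP/def2-SVP and allow for 0.8 kcal/mol: in eight of ten or more of these steps the sum lay that near the barrier at B3LYP-D3(BJ)/def2-SVP. On this step itself 10.4 kcal/mol with the median added gives 5.3 kcal/mol, 0.8 kcal/mol from the 4.5 kcal/mol at B3LYP-D3(BJ)/def2-SVP: within that allowance; the allowance is the longer of the span's two sides, so a step beyond the span's nearer end can still lie within the allowance; with nothing added the two barriers lie 5.9 kcal/mol apart; this step is one of the 32 steps counted.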